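At the reactant end of the path stands the ylide `C[N+:8](C)([CH2:3][CH3:4])[CH-:9][c:1]1ccccn1`, each of its bonds as drawn. N8 carries the formal positive charge and four substituents: two methyl groups, the ethyl group C3-C4, and C9. C9 carries the formal negative charge, one hydrogen of its own and a bond to C1, a carbon of a six-membered ring that holds one nitrogen next to C1. H4 is one of the three hydrogens on the terminal carbon C4.

The reaction as drawn is `C[N+:8](C)([CH2:3][CH3:4])[CH-:9][c:1]1ccccn1>>[CH2:4]=[CH2:3].C[N:8](C)[CH2:9][c:1]1ccccn1`. The step drawn here, read from left to right, is an alpha',beta elimination of a free ammonium ylide over five centres, the ylide carbon taking the beta hydrogen, giving an alkene and a tertiary amine. Read side by side, the two ends of the drawing show that H4-C9 forms, H4-C4 breaks and C3-N8 breaks, while C4-C3 rises to a double bond. C3 and C4 leave as `C=C`; N8 stays with C9 in the neutral amine `CN(C)Cc1ccccn1`. The structures settle which bonds change. They leave open where the saddle point stands on the path, how high it lies and in what sequence the bonds move.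

Two conventions apply to all that comes next. By bond order is meant the Wiberg bond order in the IAO basis, by charge the IAO charge. For the energies, unless something else is named, an energy here is an electronic energy at B3LYP-D3(BJ)/def2-SVP in the gas phase, and a barrier is counted from the minimum at the reactant end of the path.

The atoms to watch on the way up are H4, between C4 and C9, and C3, beside N8. 50% into the stretch of the path in which the bonds change, the electronic energy at B3LYP-D3(BJ)/def2-SVP in the gas phase stands at 16.9 kcal/mol above the minimum at the reactant end of the path; H4-C9 is 1.71 Å long (bond order 0.21), H4-C4 is 1.19 Å long (0.71), C3-N8 is 2.23 Å long (0.35).

Where does the transition state lie? The transition state lies at 56% of the stretch of the path in which the bonds change.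

How high does it stand? The calculation puts the climb at a 17.4 kcal/mol barrier in electronic energy above the minimum at the reactant end of the path at B3LYP-D3(BJ)/def2-SVP in the gas phase. Beside it stands a 25.9 kcal/mol barrier in electronic energy above the minimum at the reactant end of the path at ωB97M-V/def2-TZVP//B3LYP-D3(BJ)/def2-SVP in the gas phase.

Do the three bonds change together, or one after the other? Along the path H4-C4 and H4-C9 change together, and along the path C3-N8 changes before H4-C4. The path has a single stage.

How far have the three bonds come at the transition state, taken as a group? The three forming and breaking bonds have made 46% of their change in bond order at the transition state, on average: by that measure (under 40% early, over 60% late) it is central; where it lies on the way, in per cent of the stretch, is another measure.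

Beyond the saddle point, the atoms to look at are again H4, with C9 and C4 on either side, and C3. 97% into the stretch of the path in which the bonds change, the electronic energy at B3LYP-D3(BJ)/def2-SVP in the gas phase stands at 4.9 kcal/mol below the minimum at the reactant end of the path; H4-C9 is 1.11 Å long (bond order 0.88), H4-C4 is 2.16 Å long (0.03), C3-N8 is 2.49 Å long (0.07). The point at 97% of that stretch is not the path's end: its energy stands 12.2 kcal/mol above the minimum at the product end of the path. The step as a whole carries a reaction energy in electronic energy between the minima at the two ends of the path at B3LYP-D3(BJ)/def2-SVP in the gas phase that comes to -17.1 kcal/mol.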